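`C[S@@H+:7][Si-:5](C1CC1)C1CC1`

A: Where does the hydrogen stand between S7 and Si5 at the saddle point, and how high is that saddle point?

B: Put the structures down.

A: Here is the step as drawn: `C[S@@H+:7][Si-:5](C1CC1)C1CC1>>C[S:7][SiH:5](C1CC1)C1CC1`. As drawn, from left to right, this step is a shift of a hydrogen from sulfur to silicon in the Lewis adduct of a silylene with a single thiol molecule, the second half of the insertion into the S-H bond, computed in the gas phase.

B: What has to change?

A: Si5-H7 forms and S7-H7 breaks. S7 and Si5 are joined at both ends of the drawing. The left side has a formal plus on S7 and a formal minus on Si5, and the right side has neither.

B: And the neighbours of the reacting atoms?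

A: S7 bears a methyl group, and Si5 bears two cyclopropyl groups.

B: Then what distances frame the transfer?

A: The path opens with S7-H7 at 1.35 Å at the reactant end of the path and closes with Si5-H7 at 1.50 Å at the product end of the path. At the saddle point, the optimised structure has lengths of 1.68 Å for Si5-H7 and 1.61 Å for S7-H7 at the transition state.

B: And the bond orders at that point?

A: The bond orders are of Wiberg's kind, in the IAO basis and the charges are IAO charges, at B3LYP-D3(BJ)/def2-SVP. The saddle point carries a bond order of 0.50 for Si5-H7 at the transition state and a bond order of 0.45 for S7-H7. The link between the two heavy atoms shows a bond order of 0.69 for Si5-S7.

B: Which of the two reacting bonds has come further?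

A: Si5-H7 and S7-H7 are about equally far along at the transition state. On average the two forming and breaking bonds stand at 56% of their change in bond order at the transition state.

B: Where does that put the saddle point, and does the path pause anywhere?

A: The saddle point is central, and along the path the bonds change in one stage.

B: What moves in the imaginary mode?

A: The saddle point has a single imaginary frequency of 795i cm-1. Of the stretching of the two forming and breaking bonds in the imaginary mode, S7-H7 makes up 62%.

B: The drawing puts a plus on sulfur and a minus on silicon. Where do the electrons go on the way to the saddle point?

A: Silicon carries 0.28 e on Si5 at the reactant end of the path and 0.49 e on Si5 at the transition state. Sulfur carries 0.18 e on S7 at the reactant end of the path and -0.06 e on S7 at the transition state.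

B: Now the height.

A: Unless something else is named, an energy here is an electronic energy with zero-point energy at M06-2X/def2-TZVP on geometries from B3LYP-D3(BJ)/def2-SVP in the gas phase and a barrier is counted from the reactant at its lowest located minimum. The climb to the saddle point comes out as a 12.3 kcal/mol barrier in electronic energy with zero-point energy above the reactant at its lowest located minimum at M06-2X/def2-TZVP//B3LYP-D3(BJ)/def2-SVP in the gas phase.

B: And where does the step end?

A: The calculation closes the step with a -49.8 kcal/mol reaction energy in electronic energy with zero-point energy between the reactant and the product, each at its lowest located minimum at M06-2X/def2-TZVP//B3LYP-D3(BJ)/def2-SVP in the gas phase.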